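`[H]/N=[CH:5]\[CH:3]=O.C/[CH:2]=[CH:7]\N`

Let us start with the bonds, and you can follow them by their labels. C7-C3 forms, C2-C5 forms, and C3-C5 breaks. The two molecules are `[H]/N=[CH:5]\[CH:3]=O` and `C/[CH:2]=[CH:7]\N`, and what comes out is `[H]/N=[CH:5]\[CH:2](C)[CH:7](N)[CH:3]=O`. Look at what that means. In the imine aldehyde, C5 carries the imine nitrogen and C3 carries the oxygen, and these two carbons are joined directly. In the other molecule, C2 bears the methyl group and C7 bears the amino group, and C7-C2 is drawn as a double bond, which drops to a single bond in the product. So the two alkene carbons end up between C5 and C3: the chain of the product runs C5, C2, C7, C3.

What does the saddle point look like? The reacting atoms C2, C5, C3 and C7 form a ring of four atoms there.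

Now you want an energy, and for that you need a convention. Here it is: barriers are counted from the separated molecules; unless something else is named they are given in electronic energy, in the gas phase, at B3LYP-D3(BJ)/def2-SVP.

How high is the climb to that four-membered arrangement at the level where the geometries were optimised? The calculation finds a 59.4 kcal/mol barrier in electronic energy above the separated molecules at B3LYP-D3(BJ)/def2-SVP in the gas phase.

What remains when the dispersion term is left out, with single points on those geometries? Then you get a 66.0 kcal/mol barrier in electronic energy above the separated molecules at B3LYP/def2-SVP//B3LYP-D3(BJ)/def2-SVP in the gas phase. As for the share of that term, at B3LYP-D3(BJ)/def2-SVP, in electronic energy, the D3(BJ) dispersion term lowers the barrier, counted from the separated molecules, by 6.6 kcal/mol.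

And what does the third level say for this one saddle point? Single points there yield a 61.0 kcal/mol barrier in electronic energy above the separated molecules at M06-2X/def2-TZVP//B3LYP-D3(BJ)/def2-SVP in the gas phase. Which way does this differ from the geometry's own level, and by how much? Here is your answer: set against B3LYP-D3(BJ)/def2-SVP, M06-2X/def2-TZVP//B3LYP-D3(BJ)/def2-SVP raises the barrier, counted from the separated molecules, by 1.6 kcal/mol, both in electronic energy in the gas phase.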